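In the reaction `C[C:7](=[CH2:9])[C:1](F)=[CH2:4].C1CC([CH:5]=[O:2])C1>>C[C:7]1=[C:1](F)[CH2:4][C@H:5](C2CCC2)[O:2][CH2:9]1`, a fluorine sits on C1 and a methyl group on C7, the two inner carbons of the diene, while C4 and C9 are its methylene ends. The aldehyde carbon C5 bears the cyclobutyl group and is double bonded to O2. As drawn, from left to right, this step is a hetero-Diels-Alder reaction of a diene with a heterodienophile. The bonds C4-C5 and C9-O2 form. C5-O2, C4-C1 and C7-C9 each drop to a single bond, and C1-C7 rises to a double bond. The product is a six-membered ring that contains O2, with the fluorine on C1 and the methyl group on C7. The transition state here is the exo one, and its reacting atoms form a ring of six atoms.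

The forecaster reasoned that an aldehyde with only an alkyl substituent would be a weak dienophile. It argued that a strong, polarized carbon-oxygen pi bond would interact only weakly with the diene in the absence of a Lewis acid. The forecaster thought that the methyl group and the fluorine would have a small net effect on the reactivity of the diene. The forecaster reasoned that the diene would also pay some energy to reach its planar arrangement. Trading two pi bonds for two sigma bonds should make the reaction favourable. The forecaster reasoned that losing the strong carbon-oxygen pi bond would make the gain smaller than in an all-carbon case.

How high is the climb to the saddle point? Unless something else is named, an energy here is an electronic energy at ωB97M-V/def2-TZVP on geometries from B3LYP-D3(BJ)/def2-SVP in the gas phase and a barrier is counted from the separated molecules. The climb comes out as a 25.7 kcal/mol barrier in electronic energy above the separated molecules at ωB97M-V/def2-TZVP//B3LYP-D3(BJ)/def2-SVP in the gas phase. The blind forecast of 28.0 kcal/mol for the barrier in electronic energy above the separated molecules at ωB97M-V/def2-TZVP//B3LYP-D3(BJ)/def2-SVP in the gas phase was 2.3 kcal/mol too high.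

The same structures can be taken through other levels of theory. In the calculation, keeping the structures of the saddle point and of the minima on both sides as B3LYP-D3(BJ)/def2-SVP gave them, the barrier in electronic energy above the separated molecules in the gas phase is 20.4 kcal/mol at B3LYP-D3(BJ)/def2-SVP, 25.5 kcal/mol at ωB97X-D/6-311+G(d,p), 23.4 kcal/mol at ωB97X-D/def2-SVP and 25.7 kcal/mol at ωB97M-V/def2-TZVP. Read as a shift, from B3LYP-D3(BJ)/def2-SVP to ωB97X-D/def2-SVP//B3LYP-D3(BJ)/def2-SVP the barrier, counted from the separated molecules, rises by 3.0 kcal/mol; both barriers are in electronic energy in the gas phase. Likewise, from B3LYP-D3(BJ)/def2-SVP to ωB97X-D/6-311+G(d,p)//B3LYP-D3(BJ)/def2-SVP the barrier, counted from the separated molecules, rises by 5.1 kcal/mol; both barriers are in electronic energy in the gas phase.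

Where does the step lead? The path delivers a reaction energy of -26.8 kcal/mol in electronic energy between the minima at the two ends of the path at ωB97M-V/def2-TZVP//B3LYP-D3(BJ)/def2-SVP in the gas phase. The calculation also has a reaction energy of -24.2 kcal/mol in electronic energy between the minima at the two ends of the path at B3LYP-D3(BJ)/def2-SVP in the gas phase. The two sides show a reaction energy of -28.8 kcal/mol in electronic energy between the separate, relaxed molecules of the two sides at ωB97M-V/def2-TZVP//B3LYP-D3(BJ)/def2-SVP in the gas phase. The blind forecast of -18.0 kcal/mol for the reaction energy in electronic energy between the separate, relaxed molecules of the two sides at ωB97M-V/def2-TZVP//B3LYP-D3(BJ)/def2-SVP in the gas phase was 10.8 kcal/mol too high.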